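Start with what the drawings alone allow. The first partner is `O[CH3:7]`: C7 is a methyl carbon that carries a hydroxyl group, and H7 is one of its hydrogens. The second partner is `C/[N:5]=[C:6](\O)[C-:2]=[NH2+:9]`. Here C2 is drawn with a negative formal charge and has just two neighbours, C6 and N9. N9 is drawn with a positive formal charge and two hydrogens. C6 carries a hydroxyl group and is doubly bonded to N5, and N5 carries a methyl group. The product is `C[NH:5]/[C:6](O)=[C:2](/[NH2:9])[CH2:7]O`.

Setting the two sides against each other shows what has to happen. C7-C2 forms and N5-H7 forms, while C7-H7 breaks. In the drawings, C6-C2 rises to a double bond, N5-C6 drops to a single bond, and C2-N9 drops to a single bond. The atoms C7, H7, N5, C6 and C2 make up a ring of five at the transition state; N9 stands outside that ring, and with it the changing bond C2-N9.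

A drawing says nothing about heights or sequence, and that leaves several things open. How high is the barrier? Where on the path does the transition state lie? Does the path have a resting place between the two ends? At the top, how do the two new bonds stand relative to each other?

Two conventions have to be fixed ahead of any number. On the energies: barriers are counted from the complex of the two partners; unless something else is named they are given in electronic energy, in the gas phase, at B3LYP-D3(BJ)/def2-SVP. On the electronic measures: the bond orders are of Wiberg's kind, in the IAO basis and the charges are IAO charges.

Now the reactant end of the path. What needs to be known there is the distance from C7 to C2, the distance from H7 to N5, and the state of the bond that holds H7 on its carbon. In the calculation, at 3% of the stretch of the path in which the bonds change the electronic energy at B3LYP-D3(BJ)/def2-SVP in the gas phase is 33.8 kcal/mol above the complex of the two partners, with C7-C2 at 2.57 Å (bond order 0.04), N5-H7 at 1.96 Å (0.04), C7-H7 at 1.10 Å (0.88).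

The next thing to look for is the top of the profile. According to the computed path, the transition state lies at 62% of the stretch of the path in which the bonds change. A position on the path is one measure, and the bonds themselves are another: judged by how far the bond changes have come, the transition state is central. What do the three bonds look like at that place? There, at 62% of the stretch of the path in which the bonds change the electronic energy at B3LYP-D3(BJ)/def2-SVP in the gas phase is 58.2 kcal/mol above the complex of the two partners, with C7-C2 at 2.04 Å (bond order 0.44), N5-H7 at 1.39 Å (0.36), C7-H7 at 1.32 Å (0.44).

How do the two new bonds stand against each other at the top? C7-C2 and N5-H7 are about equally far along at the transition state. Each bond also has a midpoint of its own on the path: C7-H7 reaches half of its change at 61% of the stretch of the path in which the bonds change, N5-H7 reaches half of its change at 64% of that stretch, and C7-C2 reaches half of its change at 65% of that stretch. As for a resting place, the path has a single stage.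

Now the height itself. The optimised saddle point corresponds to a barrier in electronic energy above the complex of the two partners at B3LYP-D3(BJ)/def2-SVP in the gas phase that comes to 58.2 kcal/mol. Does that value depend on the functional and basis chosen for the geometry? A single-point energy on the same structures yields a barrier in electronic energy above the complex of the two partners at ωB97M-V/def2-TZVP//B3LYP-D3(BJ)/def2-SVP in the gas phase that comes to 58.0 kcal/mol.

What remains is the product end. The things to inspect there are the length of the new carbon-carbon bond, the length of the new bond from nitrogen to H7, and the distance of H7 from its old carbon. Close to the end, at 99% of the stretch of the path in which the bonds change the electronic energy at B3LYP-D3(BJ)/def2-SVP in the gas phase is 13.2 kcal/mol above the complex of the two partners, with C7-C2 at 1.81 Å (bond order 0.88), N5-H7 at 1.02 Å (0.86), C7-H7 at 2.02 Å (0.02).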